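Let us put on the board what the forecaster could see, and what not. It had the two reactants, `[H]/[N:6]=[CH:7]/N` and `C[C:3](C#N)([CH3:1])[CH3:5]`, the two products, `C[C:3](C#N)=[CH2:5]` and `N[CH:7]([NH2:6])[CH3:1]`, and the list of bonds that change. It had no energy, no length and no bond order from any calculation.

We read the drawing ourselves. Two bonds form: C7-C1 forms and N6-H5 forms. Two bonds break: C1-C3 breaks and H5-C5 breaks. In the reactant C3 bears a cyano group, and C7 bears an amino group. In the product C3-C5 rises to a double bond, and C7-N6 drops to a single bond. At the saddle point the reacting atoms form a ring of six atoms.

Now the reasoning toward the barrier. The forecaster reasoned that handing a methyl group from one carbon to another would be very costly. It pictured C1 as five-coordinate with poor overlap while a strong carbon-carbon single bond would have to be given up. The forecaster thought the cyano group would stabilise what develops on C3 and would bring the cost down somewhat. The forecaster argued that the amino group should make C7 a weaker taker of the methyl group. It reasoned that counting from separate reactants would bring no help. On the energy balance the forecaster expected something near thermoneutral or slightly unfavourable.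

Then the geometry. The forecaster judged that the methyl transfer would carry the energy and that the hydrogen would merely accompany it. The forecaster thought N6 should be basic enough to help in taking up H5. It expected H5 to sit roughly between C5 and N6, and from the near-even balance it guessed a central transition state.

The RGD1 data set reports no path followed from this saddle point at a DFT level; it assigned the saddle point to this reaction with a trained classifier. The saddle point and the energies are the set's: electronic energies at B3LYP-D3/TZVP in the gas phase, each side as the set optimised it, each molecule on its own. Ours, at B3LYP-D3(BJ)/def2-SVP on the set's geometries, are the bond orders (Wiberg, IAO basis) and the IAO charges.

We look at the hydrogen to begin with. The optimised saddle point has N6-H5 measuring 1.07 Å at the transition state, with an N6-H5 bond order of 0.73. For this new bond to nitrogen, the forecast of 1.28 Å for N6-H5 is 0.21 Å longer than the calculated value. On the other side of H5 we find H5-C5 measuring 1.81 Å and an H5-C5 bond order of 0.15. The forecast of 1.40 Å for H5-C5 is 0.41 Å shorter than the calculated value.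

Next the methyl carbon. Around C1 the geometry shows C1-C3 measuring 2.38 Å and C7-C1 measuring 2.66 Å. In bond orders, C1 has a C1-C3 bond order of 0.37 and a C7-C1 bond order of 0.18. The two bonds that only change order stand at a C3-C5 bond order of 1.45 and a C7-N6 bond order of 1.39.

How far has each bond come? For the hydrogen pair, H5-C5 has made 84% of its change in bond order, and N6-H5 has made 79% of its change in bond order. For the methyl pair, C1-C3 has made 63% of its change in bond order, and C7-C1 has made 19% of its change in bond order. Within that pair, at the transition state, C7-C1 is less advanced than C1-C3. Over the whole ring, the four forming and breaking bonds have made 61% of their change in bond order on average at the transition state. As to where the saddle point lies: the blind forecast that the transition state would be central does not hold: the transition state is late.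

Now the energies. The two sides are separated by a reaction energy of 13.4 kcal/mol. At this level, for the separate molecules, the reaction lies further uphill than the forecaster expected. The way back has a reverse barrier of 71.2 kcal/mol above the separate products. In the forward direction the calculation gives an 84.6 kcal/mol barrier above the separate reactants. On that height, the blind forecast of 92.0 kcal/mol for the barrier lies 7.4 kcal/mol over the calculated value.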